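`N#C[C:3]1=[CH:4]CC[CH:1]=[CH:2]1.O=[N+]([O-])[C:6]#[C:7]C(F)(F)F`

Start with what stays the same. Both reactions use one alkyne, `O=[N+]([O-])[C:6]#[C:7]C(F)(F)F`, with a nitro group on C6 and a trifluoromethyl group on C7. Both use a six-membered ring with two double bonds, one between C1 and C2, one between C3 and C4. Two methylene groups link C4 and C1. I write out the cyano reaction: `N#C[C:3]1=[CH:4]CC[CH:1]=[CH:2]1.O=[N+]([O-])[C:6]#[C:7]C(F)(F)F>>N#C[C:3]1=[CH:2][C@@H:1]2CC[C@H:4]1[C:7](C(F)(F)F)=[C:6]2[N+](=O)[O-]`. C4-C7 forms. C1-C6 forms. C3-C2 rises to a double bond. C4-C3 drops to a single bond, C2-C1 drops to a single bond, and C6-C7 drops from a triple to a double bond. The atoms C1, C2, C3, C4, C7 and C6 make up a ring of six at the transition state.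

Now the one difference. The ring partner of the second reaction is `Cl[C:3]1=[CH:4]CC[CH:1]=[CH:2]1`. The group on C3 is cyano in one member and chloro in the other. I place it. C3 gains no new bond. It stands next to C4, which does. C1 sits beyond C2, away from the group.

That leaves two questions. What does this one change do to the barrier? And which new bond shows it at the transition state, C4-C7 beside the group or C1-C6 beyond C2?

The barrier comes next, and I fix my terms before any energy. For every energy below, the level is ωB97M-V/def2-TZVP//B3LYP-D3(BJ)/def2-SVP in the gas phase, the energies are given in electronic energy and a barrier is counted from the separated molecules, unless something else is named. I go straight to the pair. In the calculation, going from the cyano member to the chloro member lowers the barrier in electronic energy above the separated molecules at ωB97M-V/def2-TZVP//B3LYP-D3(BJ)/def2-SVP in the gas phase by 1.7 kcal/mol, from 9.5 kcal/mol to 7.8 kcal/mol.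

I turn to the structures at the saddle point. For progress on a bond, bond orders are Wiberg bond orders in the IAO basis, at B3LYP-D3(BJ)/def2-SVP. I take the bond beside the group. C4-C7 at the transition state of the chloro member, 2.19 Å, is shorter than that bond at the transition state of the cyano member, 2.25 Å. Now the bond beyond C2. C1-C6 at the transition state of the cyano member, 2.52 Å, is shorter than that bond at the transition state of the chloro member, 2.61 Å. I note both and move on.

Next, each member's own pair of distances, cyano then chloro. C4-C7 at the transition state of the cyano member, 2.25 Å, is shorter than C1-C6, 2.52 Å. C4-C7 at the transition state of the chloro member, 2.19 Å, is shorter than C1-C6, 2.61 Å, and C4-C7 is further along than C1-C6 at the transition state of the chloro member. How evenly do the two bonds change from member to member? The two members are about the same in the share of its change in bond order that C4-C7 has made and the share of its change in bond order that C1-C6 has made, all at the transition state. Where on the path do these saddle points stand? The transition state is early in both members.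

Now the end of the step. The products are `N#C[C:3]1=[CH:2][C@@H:1]2CC[C@H:4]1[C:7](C(F)(F)F)=[C:6]2[N+](=O)[O-]` and `O=[N+]([O-])[C:6]1=[C:7](C(F)(F)F)[C@@H:4]2CC[C@H:1]1[CH:2]=[C:3]2Cl`, each with its group still on C3. The reaction energy in electronic energy between the separate, relaxed molecules of the two sides at ωB97M-V/def2-TZVP//B3LYP-D3(BJ)/def2-SVP in the gas phase for the cyano member, -73.7 kcal/mol, and that for the chloro member, -74.6 kcal/mol, are about the same.

One last question remains. Does the C1-C6 distance at the transition state go along with the barrier here?

In this pair the lower barrier in electronic energy above the separated molecules at ωB97M-V/def2-TZVP//B3LYP-D3(BJ)/def2-SVP in the gas phase goes with the longer C1-C6 distance at the transition state.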